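Question: for the cycloaddition `Br[c:3]1[cH:4][cH:5]o[cH:7]1.C[C:8](C#N)=[CH2:6]>>C[C@:8]1(C#N)[C@@H:5]2O[C@@H:7]([C:3](Br)=[CH:4]2)[CH2:6]1`, how high is the barrier at the level of the geometry, and what do the other levels give on the same structures?

Two bonds have to be made: C5-C8 forms and C7-C6 forms. No bond of the drawn structures breaks outright. In the same step C5-C4 drops to a single bond, C3-C7 drops to a single bond, C8-C6 drops to a single bond, and C4-C3 rises to a double bond. The furan `Br[c:3]1[cH:4][cH:5]o[cH:7]1` carries its bromine on C3 and offers the two carbons next to the ring oxygen, C5 and C7. The alkene `[CH2:6]=[C:8](C)C#N` carries a methyl group and a cyano group on C8, while C6 is its methylene end. The product `C[C@@:8]1(C#N)[CH2:6][C@H:7]2O[C@@H:5]1[CH:4]=[C:3]2Br` holds the oxygen as a bridge between C5 and C7. At the saddle point the reacting atoms form a ring of six atoms, and the approach is endo.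

How high does this saddle point lie above the two reactants? A convention comes before any energy: unless something else is named, an energy here is an electronic energy at B3LYP-D3(BJ)/def2-SVP in the gas phase, and a barrier is counted from the separated molecules. The saddle point and the minima on both sides were optimised at that level, and every other level is a single point on those structures. The calculation finds a barrier of 15.3 kcal/mol in electronic energy above the separated molecules at B3LYP-D3(BJ)/def2-SVP in the gas phase. Across the whole step it has a reaction energy in electronic energy between the separate, relaxed molecules of the two sides at B3LYP-D3(BJ)/def2-SVP in the gas phase that comes to -11.2 kcal/mol.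

What becomes of the barrier at the other levels? The level named next keeps the basis set: in electronic energy in the gas phase, the change from B3LYP-D3(BJ)/def2-SVP to B3LYP/def2-SVP//B3LYP-D3(BJ)/def2-SVP raises the barrier, counted from the separated molecules, by 9.3 kcal/mol. The result there is a barrier of 24.6 kcal/mol in electronic energy above the separated molecules at B3LYP/def2-SVP//B3LYP-D3(BJ)/def2-SVP in the gas phase. With the other basis set, in electronic energy in the gas phase, the change from B3LYP-D3(BJ)/def2-SVP to B3LYP-D3(BJ)/def2-TZVP//B3LYP-D3(BJ)/def2-SVP raises the barrier, counted from the separated molecules, by 3.8 kcal/mol. That single point yields a barrier of 19.0 kcal/mol in electronic energy above the separated molecules at B3LYP-D3(BJ)/def2-TZVP//B3LYP-D3(BJ)/def2-SVP in the gas phase, and with it comes a reaction energy in electronic energy between the separate, relaxed molecules of the two sides at B3LYP-D3(BJ)/def2-TZVP//B3LYP-D3(BJ)/def2-SVP in the gas phase that comes to -6.8 kcal/mol.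

Three further levels remain. For one of them, in electronic energy in the gas phase, the change from B3LYP-D3(BJ)/def2-SVP to PBE0-D3(BJ)/def2-TZVP//B3LYP-D3(BJ)/def2-SVP moves the barrier, counted from the separated molecules, by 0.6 kcal/mol, which counts as about the same. For another, in electronic energy in the gas phase, the change from B3LYP-D3(BJ)/def2-SVP to ωB97X-D/def2-SVP//B3LYP-D3(BJ)/def2-SVP raises the barrier, counted from the separated molecules, by 2.7 kcal/mol. For the third, in electronic energy in the gas phase, the change from B3LYP-D3(BJ)/def2-SVP to M06-2X/6-31G(d)//B3LYP-D3(BJ)/def2-SVP raises the barrier, counted from the separated molecules, by 1.1 kcal/mol. The computed value in that case is a barrier of 16.4 kcal/mol in electronic energy above the separated molecules at M06-2X/6-31G(d)//B3LYP-D3(BJ)/def2-SVP in the gas phase. Outside that comparison, ωB97M-V/def2-TZVP, which benchmarks usually find more accurate, gives this step a barrier of 19.9 kcal/mol and a reaction energy of -15.9 kcal/mol on the same geometries.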